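In `N#C[C:4]#[N+:7][O-:8].C[CH:6]=[S:3]>>C[C@@H:6]1[O:8][N:7]=[C:4](C#N)[S:3]1` the bonds to be made are C4-S3 and O8-C6. Nothing is severed outright: S3-C6 drops to a single bond, and C4-N7 goes from a triple bond in the drawing to a double bond. As drawn, from left to right, this step is a 1,3-dipolar cycloaddition of a nitrile oxide to a thiocarbonyl group. Partner A is `N#C[C:4]#[N+:7][O-:8]`, which bears C4, N7 and O8, and partner B is `C[CH:6]=[S:3]`, which bears S3 and C6. The drawing fixes which atoms meet: S3 goes to C4, and O8 goes to C6. In partner A, N7 bears the formal positive charge, O8 bears the formal negative charge, and a cyano group stands on C4. In partner B, a methyl group and a hydrogen stand on C6. The product is a five-membered ring running through S3, C4, N7, O8 and C6.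

Three matters remain open from the structures alone. Does an intermediate stand between the two sides? How far have the new bonds come at the saddle point? Which partner gives electrons to the other?

On the first matter, the path has a single stage. The optimised saddle point has lengths of 2.45 Å for C4-S3 and 2.39 Å for O8-C6 at the transition state. The product end has C4-S3 at 1.78 Å at the product end of the path and O8-C6 at 1.44 Å. To put the progress in terms of bonding, charges are IAO charges and bond orders are Wiberg bond orders in the IAO basis, at B3LYP-D3(BJ)/def2-SVP. On that scale, the bond order of C4-S3 at the transition state, 0.27, is larger than that of O8-C6, 0.19. The calculation also has a bond order of 2.03 for C4-N7 at the transition state and a bond order of 1.67 for S3-C6. Measured along the path, C4-S3 stands at 26% of its change in bond order, and O8-C6 stands at 20% of its change in bond order. The saddle point is early.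

The motion across the saddle point can be read as well. The structure has a single imaginary frequency of 300i cm-1. In that mode, C4-S3 makes up 55% of the stretching of the two forming bonds in the imaginary mode, and O8-C6 makes up 45% of the stretching of the two forming bonds in the imaginary mode.

Now the direction of electron flow. Partner B has given up 0.05 e of charge at the transition state, and partner A has taken up 0.05 e of charge at the transition state. For the sulfur of partner B, the path opens with S3 with a charge of -0.04 e at the reactant end of the path and arrives at S3 with a charge of -0.01 e at the transition state. On the orbital side, the gap from the HOMO of partner B to the LUMO of partner A at B3LYP-D3(BJ)/def2-SVP, 3.7 eV, is smaller than the gap from the HOMO of partner A to the LUMO of partner B at B3LYP-D3(BJ)/def2-SVP, 6.3 eV.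

How high is the step? Energies enter here, and here the level is ωB97M-V/def2-TZVP//B3LYP-D3(BJ)/def2-SVP in the gas phase, energies are told in free energy (low modes after Grimme, 1 M) and a barrier is measured from the separated molecules, save where something else is named. The calculation gives a barrier of 14.8 kcal/mol at ωB97M-V/def2-TZVP//B3LYP-D3(BJ)/def2-SVP in the gas phase, in free energy (low modes after Grimme, 1 M), above the separated molecules.

What does it cost, in electronic energy, to bend each partner into shape? The electronic distortion energy of partner B at B3LYP-D3(BJ)/def2-SVP in the gas phase, 1.6 kcal/mol, is smaller than that of partner A, 14.4 kcal/mol. Set against the attraction between the partners, the 14.4 kcal/mol of electronic energy to distort partner A, the 1.6 kcal/mol of electronic energy to distort partner B and the electronic interaction energy of -13.0 kcal/mol between them add up to the barrier of 3.0 kcal/mol in electronic energy above the separated molecules at B3LYP-D3(BJ)/def2-SVP in the gas phase.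

The step ends with a -36.2 kcal/mol reaction energy at ωB97M-V/def2-TZVP//B3LYP-D3(BJ)/def2-SVP in the gas phase, in free energy (low modes after Grimme, 1 M), between the separate, relaxed molecules of the two sides.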